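Two bonds have to be made in `CC/[CH:9]=[N+:7](/C)[O-:1].CC/[CH:8]=[CH:6]/C=O>>CC[C@@H:9]1[N:7](C)[O:1][C@@H:6](C=O)[C@@H:8]1CC`: C9-C8 and O1-C6. Nothing in the drawing breaks outright, but C9-N7 drops to a single bond and C8-C6 drops to a single bond.

The step drawn here, read from left to right, is a 1,3-dipolar cycloaddition of a nitrone to an alkene.

Before any energy, I read the pieces I am working with. C9 carries an ethyl group and is joined to N7, which carries a methyl group and O1. On the other partner, C8 carries an ethyl group and C6 carries the formyl group. N7 has a formal plus and O1 a formal minus on the left, and both charges are gone on the right. In the product, O1, N7, C9, C8 and C6 make a five-membered ring.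

The geometries come from B3LYP-D3(BJ)/def2-SVP. The saddle point and the minima on both sides were optimised there, and every other level named below is a single point on those geometries. At the saddle point the five reacting atoms form a ring, and the shape is endo, with the formyl group s-cis to the C8-C6 double bond.

A chemist planning this reaction has a few plain questions. How high is the barrier at the level of the geometries? What does the reaction energy come to? And how far does each number shift when the single point is swapped?

The setting, unless another is named: electronic energy, B3LYP-D3(BJ)/def2-SVP, the gas phase, with a barrier measured from the separated molecules. For the saddle point, the calculation gives a 6.3 kcal/mol barrier in electronic energy above the separated molecules at B3LYP-D3(BJ)/def2-SVP in the gas phase. The step as a whole carries a reaction energy that comes to -23.0 kcal/mol in electronic energy between the separate, relaxed molecules of the two sides at B3LYP-D3(BJ)/def2-SVP in the gas phase.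

What happens if the method stays and only the basis set is swapped? That single point gives a 13.4 kcal/mol barrier in electronic energy above the separated molecules at B3LYP-D3(BJ)/def2-TZVP//B3LYP-D3(BJ)/def2-SVP in the gas phase. For the whole step it has a reaction energy that comes to -14.4 kcal/mol in electronic energy between the separate, relaxed molecules of the two sides at B3LYP-D3(BJ)/def2-TZVP//B3LYP-D3(BJ)/def2-SVP in the gas phase. As for the shift, from B3LYP-D3(BJ)/def2-SVP to B3LYP-D3(BJ)/def2-TZVP//B3LYP-D3(BJ)/def2-SVP the barrier, counted from the separated molecules, rises by 7.1 kcal/mol; both barriers are in electronic energy in the gas phase.

Now a different method with a different basis set. Here the saddle point stands at an 8.4 kcal/mol barrier in electronic energy above the separated molecules at M06-2X/6-31G(d)//B3LYP-D3(BJ)/def2-SVP in the gas phase. The step comes out with a reaction energy that comes to -34.0 kcal/mol in electronic energy between the separate, relaxed molecules of the two sides at M06-2X/6-31G(d)//B3LYP-D3(BJ)/def2-SVP in the gas phase. Measured against the starting number, from B3LYP-D3(BJ)/def2-SVP to M06-2X/6-31G(d)//B3LYP-D3(BJ)/def2-SVP the barrier, counted from the separated molecules, rises by 2.1 kcal/mol; both barriers are in electronic energy in the gas phase.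

The next method goes back to the basis set of the geometries. It places the saddle point at an 8.0 kcal/mol barrier in electronic energy above the separated molecules at ωB97X-D/def2-SVP//B3LYP-D3(BJ)/def2-SVP in the gas phase. Its figure for the step is a reaction energy that comes to -30.8 kcal/mol in electronic energy between the separate, relaxed molecules of the two sides at ωB97X-D/def2-SVP//B3LYP-D3(BJ)/def2-SVP in the gas phase. The shift reads like the others: from B3LYP-D3(BJ)/def2-SVP to ωB97X-D/def2-SVP//B3LYP-D3(BJ)/def2-SVP the barrier, counted from the separated molecules, rises by 1.7 kcal/mol; both barriers are in electronic energy in the gas phase.

One method remains, and it uses the basis set of the first single point. The saddle point there comes with a 13.6 kcal/mol barrier in electronic energy above the separated molecules at ωB97M-V/def2-TZVP//B3LYP-D3(BJ)/def2-SVP in the gas phase. The step carries a reaction energy that comes to -27.2 kcal/mol in electronic energy between the separate, relaxed molecules of the two sides at ωB97M-V/def2-TZVP//B3LYP-D3(BJ)/def2-SVP in the gas phase. For this last single point, from B3LYP-D3(BJ)/def2-SVP to ωB97M-V/def2-TZVP//B3LYP-D3(BJ)/def2-SVP the barrier, counted from the separated molecules, rises by 7.3 kcal/mol; both barriers are in electronic energy in the gas phase.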